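Bonds to make and break, by label, read off this reaction: `CC(=O)[CH:7]=[N+:1]=[N-:3].CS(=O)(=O)/[CH:5]=[CH:8]/C>>CC(=O)[C@H:7]1[N:1]=[N:3][C@H:8](C)[C@H:5]1S(C)(=O)=O`. As drawn, from left to right, this step is a 1,3-dipolar cycloaddition of a diazo compound to an alkene.

The diazo compound is a short chain. C7 is its carbon: it carries one hydrogen and an acetyl group, and a double bond joins it to N1. N1, with a formal plus charge, stands in the middle of the chain, and N3, with a formal minus charge, is the terminal nitrogen. The alkene has C5 and C8 as its two double-bonded carbons, with the two substituents drawn trans. C5 carries one hydrogen and the methylsulfonyl group, attached through sulfur; C8 carries one hydrogen and a methyl group. The acetyl carbonyl, the two sulfur-oxygen double bonds and the methyl groups appear unchanged on the product side.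

Two bonds form between the two molecules: C7-C5 joins the diazo carbon to the sulfonyl-bearing alkene carbon, and N3-C8 joins the terminal nitrogen to the methyl-bearing alkene carbon. No bond is drawn as breaking outright. C7-N1 drops to a single bond, and C5-C8 drops to a single bond.

The product has a new five-membered ring of C7, N1, N3, C8 and C5, with a nitrogen-nitrogen double bond in it and the formal charges gone. C7 now bears the acetyl group, C5 the methylsulfonyl group and C8 the methyl group, each beside its hydrogen, and all three carbons are drawn as stereocentres.

The geometries come from B3LYP-D3(BJ)/def2-SVP; the barriers, electronic energies in the gas phase, count from the separated molecules. 22.3 kcal/mol at B3LYP/def2-SVP, 11.4 kcal/mol at B3LYP-D3(BJ)/def2-SVP: this step's barrier moves by -10.9 kcal/mol between the two. For that change the class's median is -8.4 kcal/mol over 633 steps computed alike; eight of ten lie between -10.2 kcal/mol and -6.8 kcal/mol; this step lies under the lower end of that span. A next step of this class computed alike: its barrier at B3LYP/def2-SVP plus the class's median, give or take 1.8 kcal/mol, is what to expect at B3LYP-D3(BJ)/def2-SVP: it held in eight of ten or more of these steps. For this step the sum did not come within the allowance: 13.9 kcal/mol, 2.5 kcal/mol from its barrier at B3LYP-D3(BJ)/def2-SVP.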